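Which number is the barrier of this reaction, when one saddle point seems to come with several?

Start with what the drawing shows: `FC(F)[c:2]1nc[cH:8][n:6][n:1]1.COc1cccc([C:9]#[CH:7])c1>>COc1cccc(-[c:9]2[c:2](C(F)F)nc[cH:8][cH:7]2)c1.[N:6]#[N:1]`. In the ring on the left, C2 carries the difluoromethyl group and is bonded to N1, C8 carries a hydrogen and is bonded to N6, and N1 and N6 are bonded to each other. The third ring nitrogen, bonded to C2, carries no label, and a further ring carbon joins it to C8. In the alkyne, the triple bond runs from C9, which carries the methoxyphenyl ring, to C7, which carries a hydrogen. Comparing the two sides of the arrow, C2-C9 forms and C8-C7 forms, C2-N1 breaks and N6-C8 breaks, and the pair N1 and N6 leaves as dinitrogen.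

As drawn, from left to right, this step is a Diels-Alder reaction of a triazine or pyridazine with an alkyne in which dinitrogen leaves in the same kinetic step. From the saddle point the path followed at this level leads down to the aromatic ring and dinitrogen and passes the bicyclic adduct's geometry without stopping at a minimum.

Three questions are now open. How high is the saddle point? From which starting point is that height counted? And what becomes of it when the energy comes from another method?

We need one convention to begin with. The setting, unless another is named: electronic energy, ωB97M-V/def2-TZVP//B3LYP-D3(BJ)/def2-SVP, the gas phase, with a barrier measured from the separated molecules. On that convention the calculation gives a barrier of 23.8 kcal/mol at ωB97M-V/def2-TZVP//B3LYP-D3(BJ)/def2-SVP in the gas phase, in electronic energy, above the separated molecules.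

Now the starting point. Two molecules offer two zeros: the separated molecules and the complex that they form. Taking the second zero, the saddle point carries a barrier of 32.8 kcal/mol at ωB97M-V/def2-TZVP//B3LYP-D3(BJ)/def2-SVP in the gas phase, in electronic energy, above the complex of the two partners. How far apart do the two zeros lie at the level of the geometry? Counted from the complex of the two partners the barrier in electronic energy at B3LYP-D3(BJ)/def2-SVP in the gas phase is 12.6 kcal/mol higher than counted from the separated molecules. The depth of the complex is no sharp number here: in a double-zeta basis close partners borrow each other's basis functions, and that lowers both the complex and the transition state by a few kcal/mol against the separated molecules.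

Next, keep every geometry as it is and change only the method behind the energy. With the saddle point and the minima on both sides kept as optimised at B3LYP-D3(BJ)/def2-SVP, the barrier in electronic energy above the separated molecules in the gas phase comes to 16.7 kcal/mol at B3LYP-D3(BJ)/def2-SVP, 23.2 kcal/mol at ωB97X-D/6-311+G(d,p), 21.0 kcal/mol at ωB97X-D/def2-SVP, 25.5 kcal/mol at ωB97X-D/def2-TZVP and 23.8 kcal/mol at ωB97M-V/def2-TZVP. Each of the other levels can then be set against the level of the geometry, one at a time. To begin, with B3LYP-D3(BJ)/def2-SVP as the reference, ωB97X-D/def2-SVP//B3LYP-D3(BJ)/def2-SVP gives a barrier, counted from the separated molecules, that is 4.3 kcal/mol higher, in electronic energy in the gas phase. Next, with B3LYP-D3(BJ)/def2-SVP as the reference, ωB97X-D/6-311+G(d,p)//B3LYP-D3(BJ)/def2-SVP gives a barrier, counted from the separated molecules, that is 6.5 kcal/mol higher, in electronic energy in the gas phase. And then, with B3LYP-D3(BJ)/def2-SVP as the reference, ωB97X-D/def2-TZVP//B3LYP-D3(BJ)/def2-SVP gives a barrier, counted from the separated molecules, that is 8.8 kcal/mol higher, in electronic energy in the gas phase.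

Where does the step lead? It leads to `COc1cccc(-c2cccnc2C(F)F)c1` and `N#N`. The path has a reaction energy of -90.7 kcal/mol at B3LYP-D3(BJ)/def2-SVP in the gas phase, in electronic energy, between the minima at the two ends of the path. The step shows a reaction energy of -94.9 kcal/mol at ωB97M-V/def2-TZVP//B3LYP-D3(BJ)/def2-SVP in the gas phase, in electronic energy, between the minima at the two ends of the path.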